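Let us start with what hangs on the reacting atoms. In `CCC[C:8]#[N+:7][S-:4].c1cc([C:3]#[CH:5])ccn1>>CCC[c:8]1[n:7][s:4][c:3](-c2ccncc2)[cH:5]1` a propyl group sits on C8, N7 stands between C8 and S4, and the formal charges are plus on N7 and minus on S4. On the other molecule a pyridine ring sits on C3, while C5 at the far end of the triple bond carries its one hydrogen.

As drawn, from left to right, this step is a 1,3-dipolar cycloaddition of a nitrile sulfide to an alkyne.

We can read two new bonds off the drawing, C8-C5 and S4-C3. The product carries a five-membered ring with the propyl group and the pyridine ring on it.

How high should the climb be? The forecaster reasoned that nitrile sulfides were inherently reactive dipoles with a small frontier orbital gap. It expected the pyridyl group to lower the alkyne frontier orbitals and help the sulfur end. The forecaster concluded that the barrier should sit clearly under those of ordinary diene cycloadditions. For the energy of the whole step, the forecaster reasoned that two pi bonds would become two sigma bonds, that the unstable nitrile sulfide would be consumed and that an aromatic ring would be created. It expected a strongly negative reaction energy.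

Now we need numbers. What follows is electronic energy at ωB97M-V/def2-TZVP on geometries from B3LYP-D3(BJ)/def2-SVP in the gas phase wherever nothing else is named, with each barrier counted from the separated molecules. The calculation places the saddle point at a barrier of 10.9 kcal/mol in electronic energy above the separated molecules at ωB97M-V/def2-TZVP//B3LYP-D3(BJ)/def2-SVP in the gas phase. The blind forecast of 12.0 kcal/mol for the barrier in electronic energy above the separated molecules at ωB97M-V/def2-TZVP//B3LYP-D3(BJ)/def2-SVP in the gas phase was 1.1 kcal/mol too high, which counts as a hit.

Let us walk through the kinds of energy, beginning with zero-point energy. Going from electronic energy to electronic energy with zero-point energy at B3LYP-D3(BJ)/def2-SVP in the gas phase moves the barrier, counted from the separated molecules, by 0.4 kcal/mol, which counts as about the same. With that term in place we write a barrier of 11.3 kcal/mol in electronic energy with zero-point energy above the separated molecules at ωB97M-V/def2-TZVP//B3LYP-D3(BJ)/def2-SVP in the gas phase. Going from electronic energy to enthalpy at B3LYP-D3(BJ)/def2-SVP in the gas phase moves the barrier, counted from the separated molecules, by 0.3 kcal/mol, which counts as about the same. On the board that is a barrier of 11.2 kcal/mol in enthalpy above the separated molecules at ωB97M-V/def2-TZVP//B3LYP-D3(BJ)/def2-SVP in the gas phase.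

The free energy of activation is the difference in Gibbs energy between the saddle point and the starting state, the quantity that enters the rate constant. Going from electronic energy to free energy (harmonic, 1 atm) at B3LYP-D3(BJ)/def2-SVP in the gas phase raises the barrier, counted from the separated molecules, by 11.5 kcal/mol. We note a barrier of 22.4 kcal/mol in free energy (harmonic, 1 atm) above the separated molecules at ωB97M-V/def2-TZVP//B3LYP-D3(BJ)/def2-SVP in the gas phase. Treating the low modes after Grimme gives a barrier of 24.1 kcal/mol in free energy (low modes after Grimme, 1 atm) above the separated molecules at ωB97M-V/def2-TZVP//B3LYP-D3(BJ)/def2-SVP in the gas phase. The standard state is our remaining choice, and the harmonic route gives a barrier of 20.5 kcal/mol in free energy (harmonic, 1 M) above the separated molecules at ωB97M-V/def2-TZVP//B3LYP-D3(BJ)/def2-SVP in the gas phase. The Grimme route gives a barrier of 22.2 kcal/mol in free energy (low modes after Grimme, 1 M) above the separated molecules at ωB97M-V/def2-TZVP//B3LYP-D3(BJ)/def2-SVP in the gas phase.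

So far we have counted from the separated molecules. The complex at the reactant end of the path is a starting point of its own, and from it we find a barrier of 15.8 kcal/mol in electronic energy above the complex of the two partners at ωB97M-V/def2-TZVP//B3LYP-D3(BJ)/def2-SVP in the gas phase. The same zero also carries a barrier of 16.5 kcal/mol in free energy (harmonic, 1 atm) above the complex of the two partners at ωB97M-V/def2-TZVP//B3LYP-D3(BJ)/def2-SVP in the gas phase.

Where does the step lead? The path ends with a reaction energy in electronic energy between the minima at the two ends of the path at ωB97M-V/def2-TZVP//B3LYP-D3(BJ)/def2-SVP in the gas phase that comes to -79.9 kcal/mol. The geometry method gives a reaction energy in electronic energy between the minima at the two ends of the path at B3LYP-D3(BJ)/def2-SVP in the gas phase that comes to -73.5 kcal/mol. The separate molecules show a reaction energy in electronic energy between the separate, relaxed molecules of the two sides at ωB97M-V/def2-TZVP//B3LYP-D3(BJ)/def2-SVP in the gas phase that comes to -85.0 kcal/mol. The blind forecast of -75.0 kcal/mol for the reaction energy in electronic energy between the separate, relaxed molecules of the two sides at ωB97M-V/def2-TZVP//B3LYP-D3(BJ)/def2-SVP in the gas phase was 10.0 kcal/mol too high.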